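`O=[S@@:5]1[CH2:2][C:7](Oc2ccccc2)=[CH:4][CH2:6][O:8]1`

A phenoxy group sits on C7, its oxygen tied to a phenyl ring that stands outside the reacting atoms, and the whole step is drawn as `O=[S@@:5]1[CH2:2][C:7](Oc2ccccc2)=[CH:4][CH2:6][O:8]1>>O=[S:5]=[O:8].c1ccc(O[C:7](=[CH2:2])[CH:4]=[CH2:6])cc1`.

As drawn, from left to right, this step is a retro-hetero-Diels-Alder loss of sulfur dioxide from a sultine to a diene.

What else sits on the reacting atoms? C7 is a ring carbon joined by a double bond to C4, which bears one hydrogen. On its other side C7 is bonded to the methylene carbon C2, and C2 is bonded to the sulfur S5. C4 is bonded to a second methylene carbon, C6, and C6 is bonded to the ring oxygen O8.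

How does the ring close? O8 is bonded to S5, so S5, C2, C7, C4, C6 and O8 make up a ring of six atoms. The sulfur also bears an oxygen outside the ring through a double bond, and it is drawn with a fixed configuration.

Which bonds break? Two do: C2-S5 and C6-O8. They are the two links between the carbon chain and the sulfur-oxygen unit, so the ring opens and two molecules part.

Which bonds change order? C2-C7 rises to a double bond, and so does C4-C6. C7-C4 drops to a single bond. O8-S5 rises to a double bond.

What comes out? One product is sulfur dioxide, `O=[S:5]=[O:8]`, in which S5 bears two doubly bonded oxygens. The other is the diene `[CH2:6]=[CH:4][C:7](=[CH2:2])Oc1ccccc1`, with new methylene ends at C2 and C6 and the phenoxy group on the inner carbon C7.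

Both barriers are electronic energies in the gas phase, counted from the reactant at its lowest located minimum, on geometries from B3LYP-D3(BJ)/def2-SVP. The transition state computed for this step is the exo one; the endo one lies lower in energy. This step's barrier reads 20.2 kcal/mol at B3LYP-D3(BJ)/def2-SVP and 24.2 kcal/mol at ωB97M-V/def2-TZVP, a move by +4.0 kcal/mol. The class's own record, 105 steps computed alike: a median move of +4.9 kcal/mol, eight of ten from +3.5 kcal/mol to +7.6 kcal/mol: this step lies inside that span. A next step of this class computed alike: its barrier at B3LYP-D3(BJ)/def2-SVP plus the class's median, give or take 2.7 kcal/mol, is what to expect at ωB97M-V/def2-TZVP: it held in eight of ten or more of these steps. On this step itself 20.2 kcal/mol with the median added gives 25.1 kcal/mol, 0.9 kcal/mol from the 24.2 kcal/mol at ωB97M-V/def2-TZVP: within that allowance; with nothing added the two barriers lie 4.0 kcal/mol apart; this step is one of the 105 steps counted.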